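`COC(=O)C[C:4]1=[CH:7][CH:3]=[CH:10][CH2:1][S:5](=O)(=O)[CH2:6]1`

Notes to self. C1-S5 and C6-S5 have to break, and no pair of atoms unbonded on the left ends up bonded on the right: `COC(=O)C[C:4]1=[CH:7][CH:3]=[CH:10][CH2:1][S:5](=O)(=O)[CH2:6]1>>COC(=O)C[C:4](/[CH:7]=[CH:3]\[CH:10]=[CH2:1])=[CH2:6].O=[S:5]=O`. The step drawn here, read from left to right, is a cheletropic loss of sulfur dioxide from a 2,7-dihydrothiepine 1,1-dioxide to a hexa-1,3,5-triene whose middle double bond is cis along the chain. The left side holds one molecule, a seven-membered ring of six carbons and one sulfur. S5 is a sulfone sulfur: it carries two oxygens and is bonded to the methylene carbons C1 and C6. C6 links S5 to C4, and C1 links S5 to C10. C4 and C7 share a double bond, C7 is singly bonded to C3, C3 and C10 share a double bond, and C10 is singly bonded to C1. C4 also bears the side chain, a methylene joined to a methyl ester, while C7, C3 and C10 each carry one hydrogen. The right side holds two molecules, the open-chain triene and sulfur dioxide, which is S5 with both its oxygens. C1-C10, C3-C7 and C4-C6 each rise to a double bond, and C10-C3 and C7-C4 each drop to a single bond. C1 and C6 are now the two methylene ends of the six-carbon chain, and C4 is its one substituted carbon. The comparison is of electronic energies in the gas phase; by reaction energy is meant the difference between the separate, relaxed molecules of the two sides; both levels are run on one set of geometries, from B3LYP-D3(BJ)/def2-SVP. For this step the calculation gives a reaction energy of 18.6 kcal/mol at B3LYP-D3(BJ)/def2-SVP and of 25.0 kcal/mol at ωB97M-V/def2-TZVP: a shift of +6.4 kcal/mol. For this class (137 counted steps), the median shift is +7.2 kcal/mol, with eight of ten between +5.3 kcal/mol and +8.6 kcal/mol; this step, one of those counted, lies inside that span. Given a further step of the class, the reaction energy at ωB97M-V/def2-TZVP is estimated as the one at B3LYP-D3(BJ)/def2-SVP plus 7.2 kcal/mol, with a margin of 1.9 kcal/mol, that span's farthest reach from its median; it is the shift's spread that the margin measures: how near either level comes to the true value is another matter. This step by the rule: 18.6 kcal/mol plus 7.2 kcal/mol comes to 25.8 kcal/mol; the value computed at ωB97M-V/def2-TZVP is 25.0 kcal/mol, 0.8 kcal/mol away, inside the margin.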